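Both members start from the same partner, `c1ccc([C:9]#[N+:8][CH2-:3])cc1`, in which C3 is the methylene end, C9 is the carbon bonded to the phenyl ring, and N8 stands between them. The alkyne is what differs: `FC(F)(F)C[C:4]#[CH:7]` carries a trifluoromethyl group and `COCC[C:4]#[CH:7]` a methoxymethyl group, each on the methylene carbon attached to C4. C7 is the terminal alkyne carbon and bears hydrogen. The varied group therefore sits one carbon beyond the reacting atoms, with the methylene carbon between it and C4. For the trifluoromethyl member, the reaction as drawn is `c1ccc([C:9]#[N+:8][CH2-:3])cc1.FC(F)(F)C[C:4]#[CH:7]>>FC(F)(F)C[C:4]1=[CH:7][CH2:3][N:8]=[C:9]1c1ccccc1`. C9-C4 and C3-C7 form in this reaction, joining C9 to the internal alkyne carbon and C3 to the terminal one. The methoxymethyl member is drawn the same way and gives `COCCC1=CCN=C1c1ccccc1`. Each product holds a five-membered ring containing one nitrogen.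

The forecaster reasoned that neither group was conjugated with the triple bond. It expected any effect to travel through the saturated carbon by induction and electrostatics. The trifluoromethyl group would pull density from the triple bond and lower its empty orbital, and that would strengthen the interaction with the carbanion end of the dipole. The methoxymethyl group would be almost a spectator. The forecaster expected the trifluoromethyl member to have the lower barrier, and it guessed a size for the gap between the two.

Unless something else is named, an energy here is an electronic energy at ωB97M-V/def2-TZVP on geometries from B3LYP-D3(BJ)/def2-SVP in the gas phase, and a barrier is counted from the separated molecules. The blind forecast that the trifluoromethyl member would have the lower barrier holds: the barrier in electronic energy above the separated molecules at ωB97M-V/def2-TZVP//B3LYP-D3(BJ)/def2-SVP in the gas phase for the methoxymethyl member, 8.6 kcal/mol, is higher than that for the trifluoromethyl member, 6.8 kcal/mol. On the size of the gap, the blind forecast of 1.5 kcal/mol for the gap by which the trifluoromethyl member would lie below the other, both barriers taken in electronic energy above the separated molecules at ωB97M-V/def2-TZVP//B3LYP-D3(BJ)/def2-SVP in the gas phase, came out 0.3 kcal/mol too small, which counts as a hit. In the calculation, the barrier in electronic energy above the separated molecules at ωB97M-V/def2-TZVP//B3LYP-D3(BJ)/def2-SVP in the gas phase of the methoxymethyl member lies 1.8 kcal/mol above that of the trifluoromethyl member.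

The transition state of each member comes next. Bond orders are Wiberg bond orders in the IAO basis, at B3LYP-D3(BJ)/def2-SVP. The varied group stands one carbon from C4. The bond to look at next is C9-C4, and then C3-C7 at the other end of the alkyne. At the transition state of the trifluoromethyl member, C3-C7 and C9-C4 are about equally far along, and at the transition state of the methoxymethyl member, C3-C7 and C9-C4 are about equally far along. Along the path, the transition state is early in both members. Set side by side, the two members are about the same in the mean share of their change in bond order that the two forming bonds have made, the share of its change in bond order that C9-C4 has made, the share of its change in bond order that C3-C7 has made and the synchronicity, all at the transition state.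

The step ends in the ring product, and the reaction energy in electronic energy between the separate, relaxed molecules of the two sides at ωB97M-V/def2-TZVP//B3LYP-D3(BJ)/def2-SVP in the gas phase for the methoxymethyl member, -94.1 kcal/mol, is higher than that for the trifluoromethyl member, -95.8 kcal/mol. Read at the geometry's own level, the barrier in electronic energy above the separated molecules at B3LYP-D3(BJ)/def2-SVP in the gas phase for the methoxymethyl member, 5.4 kcal/mol, is higher than that for the trifluoromethyl member, 4.2 kcal/mol.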